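Start with the drawing: `FC(F)[C@@H:7]([CH2:5][CH:8]=[CH2:4])[CH:1]=[CH2:6]`. C7 is the branching carbon. It carries the difluoromethyl group, the vinyl group made of C1 and C6, and the allyl arm that runs from C5 through C8 to C4. Both alkenes end in a methylene. In the product `FC(F)/[CH:7]=[CH:1]\[CH2:6][CH2:4][CH:8]=[CH2:5]` the difluoromethyl group sits on an internal alkene carbon, and the other alkene is still terminal.

Bond bookkeeping, straight from the two drawings. C4-C6 forms. C5-C7 breaks. C7-C1 rises to a double bond and so does C8-C5. C4-C8 drops to a single bond and so does C1-C6. The six reacting carbons form a ring of six atoms at the saddle point, and its shape is boat.

What one would expect without numbers. The forecaster reasoned that a boat puts the two allyl halves eclipsed over each other, so it should cost more than the chair alternative. It thought the difluoromethyl group on C7 could trim the barrier only slightly. For the reaction energy, the forecaster argued that trading a terminal alkene for an internal one should pay off. It expected part of that to be paid back by having the difluoromethyl group and the chain on the same side of the new alkene. The step should then end slightly below its start.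

Convention for my numbers: what follows is electronic energy at ωB97M-V/def2-TZVP on geometries from B3LYP-D3(BJ)/def2-SVP in the gas phase wherever nothing else is named, with each barrier counted from the reactant at its lowest located minimum. For this boat saddle point the calculation gives a barrier in electronic energy above the reactant at its lowest located minimum at ωB97M-V/def2-TZVP//B3LYP-D3(BJ)/def2-SVP in the gas phase that comes to 48.6 kcal/mol. On the height of the climb, the blind forecast of 42.0 kcal/mol for the barrier in electronic energy above the reactant at its lowest located minimum at ωB97M-V/def2-TZVP//B3LYP-D3(BJ)/def2-SVP in the gas phase came out 6.6 kcal/mol too low. The blind forecast of -2.5 kcal/mol for the reaction energy in electronic energy between the separate, relaxed molecules of the two sides at ωB97M-V/def2-TZVP//B3LYP-D3(BJ)/def2-SVP in the gas phase came out 3.9 kcal/mol too low.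

Now the kinds of energy. Zero-point energy is the vibrational energy that a molecule keeps even in its lowest vibrational state. Adding it, going from electronic energy to electronic energy with zero-point energy at B3LYP-D3(BJ)/def2-SVP in the gas phase lowers the barrier, counted from the reactant at its lowest located minimum, by 1.1 kcal/mol. Next, going from electronic energy to enthalpy at B3LYP-D3(BJ)/def2-SVP in the gas phase lowers the barrier, counted from the reactant at its lowest located minimum, by 1.7 kcal/mol. With the harmonic free energy, going from electronic energy to free energy (harmonic, 1 atm) at B3LYP-D3(BJ)/def2-SVP in the gas phase moves the barrier, counted from the reactant at its lowest located minimum, by 0.2 kcal/mol, which counts as about the same. Treating the soft vibrations separately leaves a barrier in free energy (low modes after Grimme, 1 atm) above the reactant at its lowest located minimum at ωB97M-V/def2-TZVP//B3LYP-D3(BJ)/def2-SVP in the gas phase that comes to 48.4 kcal/mol, and the other standard state has a barrier in free energy (low modes after Grimme, 1 M) above the reactant at its lowest located minimum at ωB97M-V/def2-TZVP//B3LYP-D3(BJ)/def2-SVP in the gas phase that comes to 48.4 kcal/mol.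

Same geometries, other levels: with the saddle point and the minima on both sides kept as optimised at B3LYP-D3(BJ)/def2-SVP, the barrier in electronic energy above the reactant at its lowest located minimum in the gas phase comes to 41.3 kcal/mol at B3LYP-D3(BJ)/def2-SVP, 40.9 kcal/mol at B3LYP-D3(BJ)/6-31G(d), 48.5 kcal/mol at ωB97X-D/def2-TZVP and 48.6 kcal/mol at ωB97M-V/def2-TZVP. Against the geometry's own level, going from B3LYP-D3(BJ)/def2-SVP to ωB97X-D/def2-TZVP//B3LYP-D3(BJ)/def2-SVP, in electronic energy in the gas phase, raises the barrier, counted from the reactant at its lowest located minimum, by 7.2 kcal/mol. For the other small basis, going from B3LYP-D3(BJ)/def2-SVP to B3LYP-D3(BJ)/6-31G(d)//B3LYP-D3(BJ)/def2-SVP, in electronic energy in the gas phase, moves the barrier, counted from the reactant at its lowest located minimum, by 0.4 kcal/mol, which counts as about the same.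

Solvent models to finish. For the polar medium, going from the gas phase to a conductor-like polarizable continuum model of acetonitrile at B3LYP-D3(BJ)/def2-SVP, in electronic energy, moves the barrier, counted from the reactant at its lowest located minimum, by 0.6 kcal/mol, which counts as about the same. In toluene, going from the gas phase to a conductor-like polarizable continuum model of toluene at B3LYP-D3(BJ)/def2-SVP, in electronic energy, moves the barrier, counted from the reactant at its lowest located minimum, by 0.3 kcal/mol, which counts as about the same, and going from the gas phase to the SMD (solvation model based on density) continuum model of toluene at B3LYP-D3(BJ)/def2-SVP, in electronic energy, moves the barrier, counted from the reactant at its lowest located minimum, by 0.5 kcal/mol, which counts as about the same.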